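Which bonds change when this pyridine meets this dioxirane, and what does the path look like?

Let us begin with the drawing of the whole reaction: `COc1cc[n:2]cc1.C[C@@:1]1(C(F)(F)F)[O:5][O:4]1>>COc1cc[n+:2]([O-:5])cc1.C[C:1](C(F)(F)F)=[O:4]`. As drawn, from left to right, this step is an oxidation of a pyridine at nitrogen to its N-oxide by a dioxirane.

Now read the two molecules one at a time. The pyridine is a six-membered ring, and a methoxy group stands on the ring carbon across from its nitrogen. That nitrogen is N2: `COc1cc[n:2]cc1`. It carries no substituent, and both of its neighbours in the ring are carbons bearing hydrogen.

The dioxirane is a three-membered ring of one carbon and two oxygens. Here it is with its labels: `C[C@@:1]1(C(F)(F)F)[O:5][O:4]1`. The carbon is C1, and it bears a methyl group and a trifluoromethyl group. The oxygens are O4 and O5, bonded to C1 and to each other, and neither carries anything else.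

Now turn to the right-hand side of the drawing. In `COc1cc[n+:2]([O-:5])cc1`, O5 stands on N2, which carries a formal positive charge, while O5 carries a formal negative one. In `C[C:1](C(F)(F)F)=[O:4]`, C1 still bears its methyl and trifluoromethyl groups, and O4 is its only oxygen. So N2-O5 forms, O5-O4 breaks and O5-C1 breaks. Each of these three bonds has O5 at one end. O4-C1 rises to a double bond.

Two conventions come next, for the numbers. Here the level is B3LYP-D3(BJ)/def2-SVP in the gas phase, energies are told in electronic energy and a barrier is measured from the complex of the two partners, save where something else is named. The bond orders are of Wiberg's kind, in the IAO basis.

Now watch the three bonds at O5. 26% into the stretch of the path in which the bonds change, the electronic energy at B3LYP-D3(BJ)/def2-SVP in the gas phase stands at 6.9 kcal/mol above the complex of the two partners; N2-O5 is 2.01 Å long (bond order 0.28), O5-O4 is 1.74 Å long (0.67), O5-C1 is 1.38 Å long (0.93).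

Where does the transition state lie? 43% of the stretch of the path in which the bonds change lies before the transition state. The climb to it comes out as an 8.0 kcal/mol barrier at B3LYP-D3(BJ)/def2-SVP in the gas phase, in electronic energy, above the complex of the two partners. Beside that figure stands a 17.3 kcal/mol barrier at ωB97M-V/def2-TZVP//B3LYP-D3(BJ)/def2-SVP in the gas phase, in electronic energy, above the complex of the two partners.

How far have the bonds come at that saddle point? Judged by how far the bond changes have come at the transition state, 33% on average (under 40% early, over 60% late), the transition state is early; the per cent of the stretch says where it lies on the way, which is another measure.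

Which of the two breaking bonds has come further there? At the transition state, O5-O4 is further along than O5-C1.

And do O5-O4 and O5-C1 change together or one after the other? Along the path O5-O4 changes before O5-C1.

At which places on the path is each of the two half changed? O5-O4 is half changed at 41% of the stretch of the path in which the bonds change, and O5-C1 is half changed at 70% of that stretch.

Now return to O5 and its three bonds. 74% into the stretch of the path in which the bonds change, the electronic energy at B3LYP-D3(BJ)/def2-SVP in the gas phase stands at 8.5 kcal/mol below the complex of the two partners; N2-O5 is 1.45 Å long (bond order 0.98), O5-O4 is 2.23 Å long (0.14), O5-C1 is 1.68 Å long (0.46). The point at 74% of that stretch is not the path's end: its energy stands 29.0 kcal/mol above the minimum at the product end of the path. The calculation gives a reaction energy of -37.5 kcal/mol at B3LYP-D3(BJ)/def2-SVP in the gas phase, in electronic energy, between the minima at the two ends of the path.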